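Notes to self on one saddle point and its many barriers. The step as drawn: `C[Si](C)(C)[c:2]1nc[cH:3][n:5][n:1]1.Br[C:9]#[CH:7]>>C[Si](C)(C)[c:2]1nc[cH:3][cH:7][c:9]1Br.[N:5]#[N:1]`. The trimethylsilyl group sits on C2, one of the two ring carbons that react, and N1 is its ring neighbour. C3, the other reacting ring carbon, carries hydrogen and has N5 beside it. On the alkyne, bromine sits on C9 and hydrogen on C7. Reading the two sides against each other: C2-C9 and C3-C7 form, C2-N1 and N5-C3 break, and N1 and N5 leave as `N#N`. In the new ring, C9 holds the bromine and is bonded to C2, which still holds the silyl group.

As drawn, from left to right, this step is a Diels-Alder reaction of a triazine or pyridazine with an alkyne in which dinitrogen leaves in the same kinetic step.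

From the saddle point the path followed at this level leads down to the aromatic ring and dinitrogen and passes the bicyclic adduct's geometry without stopping at a minimum.

Open questions: how high is this saddle point, in which kind of energy, and counted from where?

Convention for these notes: unless the sentence names something else, read every energy as electronic energy at ωB97M-V/def2-TZVP on geometries from B3LYP-D3(BJ)/def2-SVP in the gas phase and every barrier as measured from the separated molecules. On that footing the calculation places the saddle point at a 25.7 kcal/mol barrier in electronic energy above the separated molecules at ωB97M-V/def2-TZVP//B3LYP-D3(BJ)/def2-SVP in the gas phase.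

Now up the ladder of energy kinds, one at a time. The first rung is a 26.4 kcal/mol barrier in electronic energy with zero-point energy above the separated molecules at ωB97M-V/def2-TZVP//B3LYP-D3(BJ)/def2-SVP in the gas phase. The next rung is a 25.7 kcal/mol barrier in enthalpy above the separated molecules at ωB97M-V/def2-TZVP//B3LYP-D3(BJ)/def2-SVP in the gas phase.

Then comes the quantity that enters a rate constant: the difference between the transition state and the chosen starting point at a given temperature and pressure.

For this step it comes out as a 39.0 kcal/mol barrier in free energy (harmonic, 1 atm) above the separated molecules at ωB97M-V/def2-TZVP//B3LYP-D3(BJ)/def2-SVP in the gas phase. Treating the low modes differently gives a 39.0 kcal/mol barrier in free energy (low modes after Grimme, 1 atm) above the separated molecules at ωB97M-V/def2-TZVP//B3LYP-D3(BJ)/def2-SVP in the gas phase. Changing the standard state gives a 37.1 kcal/mol barrier in free energy (harmonic, 1 M) above the separated molecules at ωB97M-V/def2-TZVP//B3LYP-D3(BJ)/def2-SVP in the gas phase. With both changes the figure is a 37.1 kcal/mol barrier in free energy (low modes after Grimme, 1 M) above the separated molecules at ωB97M-V/def2-TZVP//B3LYP-D3(BJ)/def2-SVP in the gas phase.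

Next question: from where does the count start? Two partners offer two zeros, the separated molecules and the complex they form. Taking the second zero, the calculation has a 30.4 kcal/mol barrier in electronic energy above the complex of the two partners at ωB97M-V/def2-TZVP//B3LYP-D3(BJ)/def2-SVP in the gas phase. For the free-energy count, that choice brings a 34.0 kcal/mol barrier in free energy (harmonic, 1 atm) above the complex of the two partners at ωB97M-V/def2-TZVP//B3LYP-D3(BJ)/def2-SVP in the gas phase. With the low modes treated after Grimme, it brings a 32.4 kcal/mol barrier in free energy (low modes after Grimme, 1 atm) above the complex of the two partners at ωB97M-V/def2-TZVP//B3LYP-D3(BJ)/def2-SVP in the gas phase. The standard state comes back in as well, with a 34.0 kcal/mol barrier in free energy (harmonic, 1 M) above the complex of the two partners at ωB97M-V/def2-TZVP//B3LYP-D3(BJ)/def2-SVP in the gas phase. Counted from the complex of the two partners the barrier in electronic energy at B3LYP-D3(BJ)/def2-SVP in the gas phase is 6.8 kcal/mol higher than counted from the separated molecules. The depth of the complex is no sharp number here: in a double-zeta basis close partners borrow each other's basis functions, and that lowers both the complex and the transition state by a few kcal/mol against the separated molecules.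

Where does the step lead?

The step has a reaction energy of -104.9 kcal/mol in electronic energy between the minima at the two ends of the path at ωB97M-V/def2-TZVP//B3LYP-D3(BJ)/def2-SVP in the gas phase.

The path also shows a reaction energy of -102.7 kcal/mol in electronic energy between the minima at the two ends of the path at B3LYP-D3(BJ)/def2-SVP in the gas phase.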